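`CC(C)C[c:7]1[n:8][s:1][c:3](=O)[o:9]1>>CC(C)C[C:7]#[N+:8][S-:1].O=[C:3]=[O:9]`

`O=[c:3]1[o:9][c:7](-c2ccc(Cl)cc2)[n:8][s:1]1>>O=[C:3]=[O:9].Clc1ccc([C:7]#[N+:8][S-:1])cc1`

The two reactions drawn here belong to one class: read from left to right, each is a loss of carbon dioxide from a 1,3,4-oxathiazol-2-one to a nitrile sulfide.

What stays the same in both reactions is the ring and what happens to it. Each reactant is a five-membered ring of two carbons, one nitrogen, one oxygen and one sulfur. Read around the ring, the atoms run S1, C3, O9, C7, N8 and back to S1, and C3 carries an exocyclic carbonyl oxygen. In both the isobutyl member and the 4-chlorophenyl member, two ring bonds break, C7-O9 and S1-C3, and no bond forms between atoms that were apart. C3-O9 rises to a double bond, and C7-N8 becomes a triple bond as drawn. Nitrogen and sulfur stay bonded to each other. The one group that is changed sits on C7, an atom that loses a bond: the isobutyl member has an isobutyl group joined to C7 through its methylene carbon, and the 4-chlorophenyl member has a benzene ring joined to C7, with chlorine para to that attachment. The group itself keeps all its bonds. The products are carbon dioxide, which holds C3, O9 and the carbonyl oxygen, and a nitrile sulfide, with a formal positive charge on N8 and a formal negative charge on S1, whose C7 still bears the group.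

Both members' barriers are counted from the reactant at its lowest located minimum; gaps of 1.0 kcal/mol or less are left uncalled; the level and the medium stay the same throughout: B3LYP-D3(BJ)/def2-SVP, in the gas phase; no structure is optimised anew for the other kind of energy: geometries and harmonic frequencies are those of B3LYP-D3(BJ)/def2-SVP; for the free energies every molecule counts as an ideal gas at 1 atm and 298.15 K.

In electronic energy the calculation gives 32.2 kcal/mol for the isobutyl member and 34.2 kcal/mol for the 4-chlorophenyl member: the isobutyl member has the lower one, by 2.0 kcal/mol.

For the isobutyl member the barrier in free energy is 29.1 kcal/mol, for the 4-chlorophenyl member it is 30.9 kcal/mol: the two lie 1.8 kcal/mol apart, and the isobutyl member has the lower barrier.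

The barriers move by -3.1 kcal/mol for the isobutyl member and by -3.3 kcal/mol for the 4-chlorophenyl member between electronic energy and free energy; the 4-chlorophenyl member's barrier less the isobutyl member's makes a gap of +2.0 kcal/mol before the change and of +1.8 kcal/mol after, a move of 0.2 kcal/mol.

Taking the counted pairs of the class together, 189 pairs of 157 reactions, 3.3 kcal/mol is the median size of a barrier's move and 0.2 kcal/mol that of a gap's; eight of ten gaps move by 0.5 kcal/mol or less; where the gap is called in electronic energy, in 73 pairs, the order holds in free energy in 64, turns in none and is too close to call in 9; the count holds this pair too.

As for a further pair of this class, the gap in electronic energy stands for the gap in free energy, give or take 0.5 kcal/mol in eight cases of ten; a barrier by itself moves by 3.3 kcal/mol in the median, at least twice as far as a gap (0.2 kcal/mol); what is counted is how the change of the kind of energy carries through a pair, not the error of the harmonic treatment.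

Here the gap moves by 0.2 kcal/mol and so lies within the 0.5 kcal/mol that eight of ten keep; the isobutyl member has the lower barrier in electronic energy and in free energy alike: the order holds.

How often such an estimate holds was counted on some computed cases of the class; for further cases it may hold less often.

Outside that comparison, on the same geometries, the more reliable ωB97M-V/def2-TZVP gives electronic barriers of 38.6 kcal/mol for the isobutyl member and 42.0 kcal/mol for the 4-chlorophenyl member.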